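`C[C:4](=[O:2])[CH:1]=[C:3]=[O:10].C1CC[C:9](=[O:8])C1>>C[C:4]1=[CH:1][C:3](=[O:10])[O:8][C:9]2(CCCC2)[O:2]1`

`Cl[C:4]([CH:1]=[C:3]=[O:10])=[O:2].C1CC[C:9](=[O:8])C1>>Cl[C:4]1=[CH:1][C:3](=[O:10])[O:8][C:9]2(CCCC2)[O:2]1`

One class holds both reactions shown: taken from left to right as drawn, either one is a [4+2] cycloaddition of an alpha-oxoketene with a carbonyl compound to a 1,3-dioxin-4-one.

The methyl member and the chloro member share one partner on the left-hand side: cyclopentanone, with its carbonyl group C9-O8. Beside it stands an alpha-oxoketene in each case, a chain in which the carbonyl carbon C4 carries O2 and is joined to C1, and C1 is double-bonded to the ketene carbon C3, which carries O10. On the right-hand side of each reaction stands one molecule, with a six-membered ring running through O2, C4, C1, C3, O8 and C9. C9 is also a member of the five-membered carbon ring, so the two rings meet at that atom.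

The right-hand side has two bonds that the left-hand side lacks: O2-C9 and C3-O8. Three drawn double bonds are gone: O2-C4 drops to a single bond, C1-C3 drops to a single bond and C9-O8 drops to a single bond. C4-C1 rises to a double bond.

The one group that changes is the group on C4: a methyl group in the methyl member, a chlorine atom in the chloro member. On the left-hand side it sits on the carbonyl carbon C4, an atom whose bonds change. On the right-hand side it sits on that same atom, now a ring carbon bound to O2 and double-bonded to C1.

A difference of 1.0 kcal/mol or less is too close to call; above that, the lower reaction energy is the more negative or less positive one; the same structures, those optimised in the gas phase, are used in both media; both reaction energies are defined alike: the difference between the separate, relaxed molecules of the two sides, with the left-hand side subtracted; only the medium changes; the reaction energies stay electronic and at B3LYP-D3(BJ)/def2-SVP.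

The methyl member's reaction energy in the gas phase amounts to -29.8 kcal/mol, the chloro member's to -18.2 kcal/mol; the two differ by 11.6 kcal/mol, with the methyl member the lower.

The methyl member has a reaction energy of -27.3 kcal/mol in a conductor-like polarizable continuum model of acetonitrile, the chloro member one of -15.5 kcal/mol: a difference of 11.8 kcal/mol, and the methyl member lies lower.

Subtracting the methyl member's reaction energy from the chloro member's gives the energy of a formal exchange: the chloro member's reaction forwards, the methyl member's backwards.

The shifts from the gas phase to the conductor-like model of acetonitrile are +2.5 kcal/mol (the methyl member) and +2.7 kcal/mol (the chloro member); the difference was +11.6 kcal/mol and becomes +11.8 kcal/mol: a change of 0.2 kcal/mol.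

For this class the count runs over 824 pairs, which draw on 468 reactions: signs aside, the median is 1.7 kcal/mol for a reaction energy's shift and 0.5 kcal/mol for a difference's change, and 1.1 kcal/mol bounds the change in eight pairs out of ten; 551 pairs can be ranked in the gas phase, and in the conductor-like model of acetonitrile the ranking is unchanged in 502, reversed in 1 and lost, as too close, in 48; this pair was itself counted.

In the case of one more pair from this class, take the difference in the conductor-like model of acetonitrile to be its value in the gas phase: within 1.1 kcal/mol of that value eight times out of ten; the lower member stays the lower in 502 of 551 pairs that can be ranked; single reaction energies are shifted at least twice as much, 1.7 kcal/mol against 0.5 kcal/mol in the median; the counts compare one setting with the other and give no verdict on the continuum model.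

Carried over unchanged, this pair's difference would be off by 0.2 kcal/mol, within the 1.1 kcal/mol allowed; the methyl member stays the lower member, in the gas phase and in the conductor-like model of acetonitrile.

How often such an estimate holds was counted on some computed cases of the class; for further cases it may hold less often.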